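What the forecaster could see was the pair of drawn structures, the bonds that change, and the level and medium for which a number was asked. What it could not see was any energy, length or bond order of the calculation. The reaction is `C[Si](C)(C)C[C@H:3]([CH:8]=[CH2:1])[O:7][C:2]#[N:5]>>C[Si](C)(C)C/[CH:3]=[CH:8]\[CH2:1][N:5]=[C:2]=[O:7]`. In the reactant `[CH2:1]=[CH:8][C@@H:3](C[Si](C)(C)C)[O:7][C:2]#[N:5]` the carbon C3 carries three things: the oxygen O7 of the cyanate group, the vinyl group made of C8 and C1, and a methylene group that bears the trimethylsilyl group. In the product `C[Si](C)(C)C/[CH:3]=[CH:8]\[CH2:1][N:5]=[C:2]=[O:7]` the heteroatom chain is attached through N5 to C1. N5-C1 forms and O7-C3 breaks. As drawn, C3-C8 rises to a double bond and C8-C1 drops to a single bond. Within the heteroatom chain, C2-O7 rises to a double bond, while the triple bond N5-C2 is drawn as a double bond in the product. The reacting atoms C1, C8, C3, O7, C2 and N5 form a ring of six atoms at the transition state.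

From these structures the forecaster reasoned that the step would be a sigmatropic shift passing through one cyclic saddle point. It thought that the isocyanate should be much more stable than the cyanate and that the carbon-oxygen bond to be given up should be weak. The forecaster argued that so much released energy should push the saddle point toward the reactant side. There the breaking bond was expected to be stretched only somewhat and the forming bond was expected to be still long. The forecaster reasoned further that positive character would build at C3 as the oxygen departs, and that the neighbouring carbon-silicon bond could stabilise it. That effect, it thought, should lengthen the breaking bond relative to the forming one and should take something off the barrier. Against this the forecaster expected a small cost from the cis alkene of the product, which in its view would force the silyl-bearing substituent into an axial place. Weighing the two, the forecaster guessed an easy but not negligible barrier, with the two reacting distances expected to lie close to one another.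

The geometry comes before the energy. For the bond being made, the optimised saddle point has N5-C1 measuring 2.52 Å at the transition state, against N5-C1 measuring 1.44 Å at the product end of the path. On this distance, the blind forecast of 2.15 Å for N5-C1 at the transition state came out 0.37 Å too short. The bond being given up starts from O7-C3 measuring 1.51 Å at the reactant end of the path, and the computed saddle point shows O7-C3 measuring 2.09 Å at the transition state. The forecast of 2.00 Å for O7-C3 came out 0.09 Å too short, which counts as a hit. The two reacting distances lie further apart than the forecaster expected.

How far each bond has come is a question of bond orders; by bond order is meant the Wiberg bond order in the IAO basis, by charge the IAO charge, at B3LYP-D3(BJ)/def2-SVP. At the saddle point the calculation finds an N5-C1 bond order of 0.15 at the transition state and an O7-C3 bond order of 0.30. Expressed as progress, N5-C1 stands at 15% of its change in bond order, and O7-C3 stands at 63% of its change in bond order. Around the rest of the ring there are a C3-C8 bond order of 1.31 and a C8-C1 bond order of 1.64, and in the heteroatom chain a C2-O7 bond order of 1.51 and an N5-C2 bond order of 2.40. As a single figure, on average the two forming and breaking bonds stand at 39% of their change in bond order. Concerning the position of the saddle point along the path, the blind forecast that the transition state would be early holds: the saddle point is early.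

There remains the height of the climb. As to convention, barriers are counted from the reactant at its lowest located minimum; unless something else is named they are given in electronic energy with zero-point energy, in the gas phase, at ωB97M-V/def2-TZVP//B3LYP-D3(BJ)/def2-SVP. The overall change is a reaction energy of -24.1 kcal/mol in electronic energy with zero-point energy between the separate, relaxed molecules of the two sides at ωB97M-V/def2-TZVP//B3LYP-D3(BJ)/def2-SVP in the gas phase. To reach the saddle point the molecule needs a barrier of 16.1 kcal/mol in electronic energy with zero-point energy above the reactant at its lowest located minimum at ωB97M-V/def2-TZVP//B3LYP-D3(BJ)/def2-SVP in the gas phase. For that quantity, the blind forecast of 22.0 kcal/mol for the barrier in electronic energy with zero-point energy above the reactant at its lowest located minimum at ωB97M-V/def2-TZVP//B3LYP-D3(BJ)/def2-SVP in the gas phase came out 5.9 kcal/mol too high.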